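Everything in `C[C:8](=[CH2:5])[CH3:6].C/[N:7]=[CH:1]/C>>C[N:7]([CH2:5][C:8](C)=[CH2:6])[CH2:1]C` happens in one ring: at the saddle point the reacting atoms form a ring of six atoms, running C1, N7, C5, C8, C6, H6 and back to C1. Reading the left side of the drawing, C8 carries a methyl group, the methylene end C5 through a double bond, and C6, a methyl carbon that holds H6. In the other molecule, N7 and C1 share a double bond, and each of the two carries a methyl group. On the right side, N7 is bonded to C5 and C1 and keeps its methyl group, C1 holds the former H6, and the double bond joins C6 and C8.

Two bonds form, C1-H6 and N7-C5, and one breaks, C6-H6. C6-C8 rises to a double bond. C8-C5 drops to a single bond, and so does C1-N7.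

The saddle point and the minima on both sides were optimised at B3LYP-D3(BJ)/def2-SVP in the gas phase; every other level here is a single point on those geometries. Two questions for later me. How high is the barrier at the geometry's own level? And how far does that number differ from level to level?

One convention before any energy: unless something else is named, an energy here is an electronic energy at B3LYP-D3(BJ)/def2-SVP in the gas phase, and a barrier is counted from the separated molecules. For the step, the calculation finds a 32.8 kcal/mol barrier in electronic energy above the separated molecules at B3LYP-D3(BJ)/def2-SVP in the gas phase.

Take the level with the same basis set next. Those geometries carry a 41.2 kcal/mol barrier in electronic energy above the separated molecules at B3LYP/def2-SVP//B3LYP-D3(BJ)/def2-SVP in the gas phase. Set against B3LYP-D3(BJ)/def2-SVP, B3LYP/def2-SVP//B3LYP-D3(BJ)/def2-SVP raises the barrier, counted from the separated molecules, by 8.5 kcal/mol, both in electronic energy in the gas phase.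

Two levels with another basis set remain, each again a single point on those geometries. The step now shows a 40.9 kcal/mol barrier in electronic energy above the separated molecules at M06-2X/def2-TZVP//B3LYP-D3(BJ)/def2-SVP in the gas phase. Set against B3LYP-D3(BJ)/def2-SVP, M06-2X/def2-TZVP//B3LYP-D3(BJ)/def2-SVP raises the barrier, counted from the separated molecules, by 8.1 kcal/mol, both in electronic energy in the gas phase.

The remaining level gives a 43.5 kcal/mol barrier in electronic energy above the separated molecules at ωB97M-V/def2-TZVP//B3LYP-D3(BJ)/def2-SVP in the gas phase. Set against B3LYP-D3(BJ)/def2-SVP, ωB97M-V/def2-TZVP//B3LYP-D3(BJ)/def2-SVP raises the barrier, counted from the separated molecules, by 10.7 kcal/mol, both in electronic energy in the gas phase.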